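In the reaction as drawn, `COC(=O)[CH:8]=[N+:4]=[N-:1].CCN(C)[C:3]#[N:5]>>CCN(C)[C:3]1=[N:5][N:1]=[N:4][C@@H:8]1C(=O)OC`, a methyl ester group sits on C8, which also carries one hydrogen, and C3 bears a nitrogen with an ethyl and a methyl group. N4 stands between C8 and N1, and N5 is the terminal nitrogen of the cyano group. The step drawn here, read from left to right, is a 1,3-dipolar cycloaddition of a diazo compound to a nitrile. Throughout this discussion, partner A is `COC(=O)[CH:8]=[N+:4]=[N-:1]`, which bears N1, N4 and C8, and partner B is `CCN(C)[C:3]#[N:5]`, which bears C3 and N5. Two bonds form, C8-C3 and N1-N5, and they close a five-membered ring of C3, N5, N1, N4 and C8. C8-N4 drops to a single bond, C3-N5 is drawn triple on the left and double on the right, and N4-N1 is drawn double on both sides.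

Several questions stay open in the drawing. How long are the two new bonds at the transition state, and where on the path does that point lie? Which partner gives up electrons to the other? What does it cost to bend each partner into shape, how high is the barrier, and where does the step end?

The optimised transition state has lengths of 2.08 Å for C8-C3 and 2.15 Å for N1-N5 at the transition state. For comparison, the path ends with a C8-C3 distance of 1.51 Å at the product end of the path and an N1-N5 distance of 1.40 Å. The bond orders are of Wiberg's kind, in the IAO basis and the charges are IAO charges, at B3LYP-D3(BJ)/def2-SVP. How far has each bond come in bond order? The transition state carries C8-C3 with a bond order of 0.40 at the transition state and N1-N5 with a bond order of 0.33. The drawn multiple bonds appear as C8-N4 with a bond order of 1.15, C3-N5 with a bond order of 2.31 and N4-N1 with a bond order of 2.36. C8-C3 has covered 41% of the way to its product bond order, and N1-N5 has covered 29% of the way to its product bond order. The two forming bonds have made 35% of their change in bond order on average, and the transition state is early. For the step as a whole, the path has a single stage, with a synchronicity of 0.83 at the transition state.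

On the question of electrons, partner A has given up 0.13 e of charge at the transition state, and partner B has taken up 0.13 e of charge at the transition state. And the frontier orbitals? The gap from the HOMO of partner A to the LUMO of partner B at B3LYP-D3(BJ)/def2-SVP, 7.8 eV, is larger than the gap from the HOMO of partner B to the LUMO of partner A at B3LYP-D3(BJ)/def2-SVP, 4.6 eV.

The energies come next. Barriers are counted from the complex of the two partners; unless something else is named they are given in electronic energy, in the gas phase, at M06-2X/def2-TZVP//B3LYP-D3(BJ)/def2-SVP. What does the bending cost? The electronic distortion energy of partner A at B3LYP-D3(BJ)/def2-SVP in the gas phase, 25.7 kcal/mol, is larger than that of partner B, 15.9 kcal/mol. The 25.7 kcal/mol of electronic energy to distort partner A, the 15.9 kcal/mol of electronic energy to distort partner B and the electronic interaction energy of -21.2 kcal/mol between them add up to the barrier of 20.4 kcal/mol in electronic energy above the separated molecules at B3LYP-D3(BJ)/def2-SVP in the gas phase.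

How high is the step itself? The calculation arrives at a barrier in electronic energy above the complex of the two partners at M06-2X/def2-TZVP//B3LYP-D3(BJ)/def2-SVP in the gas phase that comes to 32.8 kcal/mol. Where does it end? The ring product stands at the end of the path with a reaction energy in electronic energy between the minima at the two ends of the path at M06-2X/def2-TZVP//B3LYP-D3(BJ)/def2-SVP in the gas phase that comes to -8.2 kcal/mol.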